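What has to happen to the bonds in `COC(=O)[C:7]1=[CH:4][C@@H:6]2[C@@](C)(Cl)C[C@H:9]1[O:3][C:2]2=O>>COC(=O)[C:7]1=[CH:9]C[C@](C)(Cl)[CH:6]=[CH:4]1.O=[C:2]=[O:3]`?

Two bonds have to break, C6-C2 and C9-O3, and no bond is drawn between two atoms that were apart in the reactant. As drawn, from left to right, this step is a retro-Diels-Alder loss of carbon dioxide from the bicyclic adduct of a 2-pyrone and an alkene.

Take the reactant. It is a bicyclic lactone. Its carbocycle has six members and holds one carbon-carbon double bond. That double bond lies between C4 and C7. C7 bears the methyl ester group, and C4 bears a hydrogen. C6 and C9 are the bridgeheads, each with one hydrogen, and the lactone unit links them: C2, which carries the carbonyl oxygen, is bonded to C6, and O3 is bonded to C2 and C9. C6 is also bonded to a ring carbon bearing a methyl group and a chlorine, and C9 to a methylene group that completes the carbocycle. As drawn, C6 and C9 are both stereocentres.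

The product side has two molecules. C2 and O3 make up the carbon dioxide, with the carbonyl oxygen as its second oxygen, and O3-C2 rises to a double bond. The other product is a single carbocycle of six members with two carbon-carbon double bonds. C6-C4 rises to a double bond, C7-C9 rises to a double bond, and C4-C7 drops to a single bond. C6 and C9 are now alkene carbons with one hydrogen each, and C7 is an alkene carbon bearing the ester group.

The two levels differ in how the energy is computed, not in the structures: the geometries are those of B3LYP-D3(BJ)/def2-SVP; by reaction energy is meant the difference between the separate, relaxed molecules of the two sides; the comparison is of electronic energies in the gas phase. From M06-2X/def2-TZVP to ωB97M-V/def2-TZVP this step's reaction energy goes from -6.4 kcal/mol to -4.4 kcal/mol; that is a shift of +2.0 kcal/mol. Among the 384 steps counted for this class, the median shift is +1.8 kcal/mol and eight of ten fall between +1.4 kcal/mol and +2.4 kcal/mol; among those counted, this step lies inside that span. For a further step in this class, add 1.8 kcal/mol to its reaction energy at M06-2X/def2-TZVP to estimate the one at ωB97M-V/def2-TZVP, give or take 0.6 kcal/mol, that span's farthest reach from its median; what the margin covers is the shift's spread among the counted steps, not the error of either level. Worked on this step, -6.4 kcal/mol plus 1.8 kcal/mol makes -4.6 kcal/mol, against -4.4 kcal/mol at ωB97M-V/def2-TZVP, a gap of 0.2 kcal/mol, inside the margin.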